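`C[SiH:5](C)[C@@H:1]1[CH:9]=[CH:8][CH:4]=[C:2]1c1ccco1`

All right, let us stand at the board and read what is drawn. The dimethylsilyl group sits on C1, a saturated ring carbon that still carries its hydrogen. The furyl group sits on the neighbouring ring carbon C2, which is a diene carbon. The ring has five carbons. We write the step as `C[SiH:5](C)[C@@H:1]1[CH:9]=[CH:8][CH:4]=[C:2]1c1ccco1>>C[SiH:5](C)[C@:2]1(c2ccco2)[CH:1]=[CH:9][CH:8]=[CH:4]1`.

Reading across, we see silicon leave C1 and arrive on C2, so Si5-C2 forms and Si5-C1 breaks. In the ring, C1-C9 and C4-C8 each rise to a double bond, while C2-C4 and C8-C9 each drop to a single bond. On the right, C2 carries both the silyl group and the furyl group.

The step drawn here, read from left to right, is a [1,5]-sigmatropic shift of a silyl group around a cyclopentadiene ring.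

From these structures the forecaster reasoned that silicon would bridge C1 and C2 at once. It expected both silicon-carbon bonds to be partly present in a single bridged transition state. Neither bond change would run ahead of the other, and the forecaster concluded that the path would have one stage through one saddle. The forecaster argued that the step would be uphill because the furyl group would lose its conjugation with the diene and C2 would become a quaternary carbon holding two groups. That should push the transition state toward the product side, but the forecaster judged that the bridging silicon would keep it central. The forecaster reasoned that the uphill balance and the quaternary C2 should add to the intrinsic barrier of a parent ring.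

Now we fix our terms: the level is B3LYP-D3(BJ)/def2-SVP in the gas phase and the energies are given in electronic energy, unless something else is named; a barrier is counted from the minimum at the reactant end of the path. By bond order is meant the Wiberg bond order in the IAO basis, by charge the IAO charge.

We look at the two silicon contacts, Si5-C2 and Si5-C1. At 24% of the stretch of the path in which the bonds change the electronic energy at B3LYP-D3(BJ)/def2-SVP in the gas phase is 12.3 kcal/mol above the minimum at the reactant end of the path, with Si5-C2 at 2.45 Å (bond order 0.13), Si5-C1 at 2.03 Å (0.64).

Where does the transition state lie? The transition state lies at 52% of the stretch of the path in which the bonds change. The blind forecast that the transition state would be central holds: judged by how far the bond changes have come, the transition state is central.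

And do Si5-C1 and Si5-C2 change one after the other? The forecast that the two bonds would change together along the path holds: along the path Si5-C1 and Si5-C2 change together. In numbers, Si5-C1 reaches half of its change at 49% of the stretch of the path in which the bonds change, and Si5-C2 reaches half of its change at 51% of that stretch.

How high is the saddle? The calculation gives a 17.5 kcal/mol barrier in electronic energy above the minimum at the reactant end of the path at B3LYP-D3(BJ)/def2-SVP in the gas phase. Beside it stands a 14.8 kcal/mol barrier in electronic energy above the minimum at the reactant end of the path at ωB97M-V/def2-TZVP//B3LYP-D3(BJ)/def2-SVP in the gas phase. On the height, the blind forecast of 17.0 kcal/mol for the barrier in electronic energy above the minimum at the reactant end of the path at B3LYP-D3(BJ)/def2-SVP in the gas phase was 0.5 kcal/mol too low, which counts as a hit.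

As to the shape of the path, the blind forecast that the path would run in one stage holds: the path runs in one stage.

Once more we look at Si5-C2 and Si5-C1, now on the product side of the saddle. At 76% of the stretch of the path in which the bonds change the electronic energy at B3LYP-D3(BJ)/def2-SVP in the gas phase is 13.9 kcal/mol above the minimum at the reactant end of the path, with Si5-C2 at 2.05 Å (bond order 0.58), Si5-C1 at 2.45 Å (0.15). At 76% of that stretch the path is not yet at its end: the energy there lies 5.9 kcal/mol above the minimum at the product end of the path. The calculation closes with a reaction energy in electronic energy between the minima at the two ends of the path at B3LYP-D3(BJ)/def2-SVP in the gas phase that comes to 8.0 kcal/mol.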